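In `C[Si](C)(C)[N:2]=[N+:8]=[N-:3].N#C[C:4](C#N)=[CH2:7]>>C[Si](C)(C)[N:2]1[N:8]=[N:3][C:4](C#N)(C#N)[CH2:7]1` two bonds have to be made: N2-C7 forms and N3-C4 forms, and the two new links tie the ends of the azide to the two carbons of the alkene. In the same step N2-N8 drops to a single bond and C7-C4 drops to a single bond. One partner is trimethylsilyl azide, a chain of three nitrogen atoms in the order N2, N8, N3. The middle atom N8 is drawn with a positive charge and the end atom N3 with a negative charge. N2 carries the trimethylsilyl group, a silicon with three methyl groups on it, and N3 carries no other substituent. The other partner is a small alkene with both its substituents on one carbon. C4 carries two cyano groups, and C7, the other end of the double bond, is a bare methylene with two hydrogens. The product has a new ring of five atoms, made up of the three nitrogens and the two alkene carbons. N2 now bears silicon, N8 and C7, and C4 has become a carbon with four single bonds, to N3, C7 and its two cyano groups.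

A card (a summary in numbers, counted over reactions of one class) of this reaction's class rests on 35 reactions that we have computed ourselves; each is, as drawn, a 1,3-dipolar cycloaddition of an azide to an alkene; all of them pair an azide with 1,1-dicyanoethene or a 1,1-disubstituted alkene; where a reaction has more than one path, the card counts the one that bonds the substituted carbon of the alkene to the terminal nitrogen of the azide. At ωB97M-V/def2-TZVP//B3LYP-D3(BJ)/def2-SVP in the gas phase, all energies are electronic; a barrier counts from the separated molecules. From 15.1 kcal/mol to 22.0 kcal/mol run the middle eight tenths of the card's barriers; the median of all is 17.1 kcal/mol. Estimating each member by the median of all the others gives a mean absolute error of 2.6 kcal/mol, and 51% of the members come out within two kcal/mol. Estimated from the other members alone, this reaction's barrier is 17.1 kcal/mol. Computed, this reaction's barrier comes to 15.1 kcal/mol. This reaction's barrier falls at the lower edge of the span of eight of ten of the card's barriers, within 0.1 kcal/mol of that end. The estimate missed by 2.0 kcal/mol, too high; that is smaller than the card's mean error of 2.6 kcal/mol. At the saddle point, N2-C7 spans 1.92 Å to 2.16 Å over the card's middle eight tenths, is estimated at 2.04 Å and calculated at 1.86 Å; N3-C4 spans 2.17 Å to 2.38 Å over the card's middle eight tenths, is estimated at 2.25 Å and calculated at 2.45 Å. Which of the two forming bonds is the longer, the estimate has right: N3-C4.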